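The question is what barrier each of the two orientations has when the sulfine `CC(=O)/[CH:5]=[S+:9]/[O-:7]` and the alkyne `COC(=O)C[C:6]#[CH:8]` join to a five-membered ring, and what sets the two transition states apart.

Begin with what the two paths share. They start from these two molecules, and both close one ring of five atoms that holds C5, S9, O7, C6 and C8. In both, the sulfine offers the same two ends: C5 with its acetyl group and one hydrogen, and O7 on S9. The alkyne offers the two carbons of its triple bond: C6 with the methylene group that leads to the methyl ester, and C8 with its hydrogen. In both, C5-S9, drawn double, drops to a single bond, and C6-C8, drawn triple in the alkyne, stands double in the ring. S9 carries a formal plus charge and O7 a formal minus charge in the sulfine, and neither atom carries a formal charge in the ring.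

The two paths part at the pairing of these ends, and each path forms two new bonds.

The substituted carbon at carbon path: this sulfine has two forms, and this step starts from the one with the larger group on carbon across from the oxygen; its barrier and reaction energy count from that form alone. This path forms C5-C6 and O7-C8 and leads to `COC(=O)C[C:6]1=[CH:8][O:7][S:9][C@@H:5]1C(C)=O`. In that ring the methylene group stands on C6, next to C5 with its acetyl group, and C8 with its hydrogen is bonded to O7.

The substituted carbon at oxygen path: this sulfine has two forms, and this step starts from the one with the larger group on carbon across from the oxygen; its barrier and reaction energy count from that form alone. This path forms C5-C8 and O7-C6 and leads to `COC(=O)C[C:6]1=[CH:8][C@@H:5](C(C)=O)[S:9][O:7]1`. In that ring the methylene group stands on C6, which is bonded to O7, and C8 with its hydrogen is bonded to C5.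

Several questions stay open. How far have the new bonds come at each transition state? Are the two bonds of a path equally far along? How high is each barrier, and do the two barriers differ?

At each transition state the reacting atoms form a ring of five atoms, and the arrangement is s-trans: the non-reacting carbonyl group on C5 has its oxygen on the side of its bond to C5 away from the double bond C5-S9. To follow the new bonds, a measure is needed: the bond orders are of Wiberg's kind, in the IAO basis, at B3LYP-D3(BJ)/def2-SVP.

Begin with the new bonds of the path named above as substituted carbon at carbon. C5-C6 stands at 32% of its change in bond order at the transition state of the substituted carbon at carbon path, and O7-C8 stands at 32% of its change in bond order. Are these two equally far along? O7-C8 and C5-C6 are about equally far along at the transition state of the substituted carbon at carbon path.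

Now the other pairing, where the new bonds are C5-C8 and O7-C6. C5-C8 stands at 38% of its change in bond order at the transition state of the substituted carbon at oxygen path, and O7-C6 stands at 25% of its change in bond order.

With both saddle points described, the next matter is their height, and here the level is ωB97M-V/def2-TZVP//B3LYP-D3(BJ)/def2-SVP in the gas phase, energies are told in electronic energy and a barrier is measured from the separated molecules, save where something else is named. In the calculation, the barrier in electronic energy above the separated molecules at ωB97M-V/def2-TZVP//B3LYP-D3(BJ)/def2-SVP in the gas phase on the substituted carbon at oxygen path, 18.4 kcal/mol, and that on the substituted carbon at carbon path, 18.4 kcal/mol, are about the same. How far apart do the two barriers stand? The barrier in electronic energy above the separated molecules at ωB97M-V/def2-TZVP//B3LYP-D3(BJ)/def2-SVP in the gas phase of the substituted carbon at carbon path and that of the substituted carbon at oxygen path lie 0.0 kcal/mol apart, which counts as about the same. The substituted carbon at carbon path and the substituted carbon at oxygen path lie too close to name a winner.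

What then separates the two transition states? Take the bond making as a whole. The mean share of their change in bond order that the two forming bonds have made at the transition state of the substituted carbon at oxygen path, 32%, and that at the transition state of the substituted carbon at carbon path, 32%, are about the same. How evenly is that progress shared between the two new bonds of each path? The synchronicity at the transition state of the substituted carbon at oxygen path, 0.80, is smaller than that at the transition state of the substituted carbon at carbon path, 1.00. And where do the saddle points stand on their paths? The transition state is early in both paths.

The two rings themselves remain to be compared with the starting molecules. The reaction energy in electronic energy between the separate, relaxed molecules of the two sides at ωB97M-V/def2-TZVP//B3LYP-D3(BJ)/def2-SVP in the gas phase on the substituted carbon at oxygen path, -57.1 kcal/mol, is lower than that on the substituted carbon at carbon path, -55.5 kcal/mol.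

The level used for the geometries gives a second pair of barriers. The barrier in electronic energy above the separated molecules at B3LYP-D3(BJ)/def2-SVP in the gas phase on the substituted carbon at oxygen path, 8.7 kcal/mol, is higher than that on the substituted carbon at carbon path, 6.8 kcal/mol.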